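`C[C:5](=[CH:2][C:4](C)(C)[CH3:7])[CH3:8]`

At the saddle point the reacting atoms form a ring of six, C7, H8, C8, C5, C2 and C4, and the reaction drawn around them is `C[C:5](=[CH:2][C:4](C)(C)[CH3:7])[CH3:8]>>C[C:5]([CH:2]=[C:4](C)C)=[CH2:8].[CH4:7]`. Sorted by what happens to the bonds, this step stands with steps that start from one molecule, from two public data sets, recomputed at one level, in which likewise a carbon-hydrogen bond forms, a carbon-carbon bond breaks, a carbon-hydrogen bond breaks, two carbon-carbon single bonds become double bonds and a carbon-carbon double bond becomes a single bond. The sorting looks at the changing bonds and at which of them share an atom, at nothing beyond in the molecule; the members hold up to 9 non-hydrogen atoms.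

The one starting molecule, `C[C:5]([CH3:8])=[CH:2][C:4](C)(C)[CH3:7]`, is an open-chain alkene of eight carbons, with no formal charge on any atom. Its double bond joins C5 to C2. C5 also carries an unlabelled methyl group and the methyl carbon C8, and H8 is one of the three hydrogens on C8. C2 bears one hydrogen and a single bond to C4. C4 is a quaternary carbon: its four carbon neighbours are C2, two unlabelled methyl groups and the methyl carbon C7. Two molecules stand on the product side. H8 changes carbon in this step: C8-H8 breaks and C7-H8 forms. C4-C7 breaks as well, and C7 leaves the chain as methane, `C`, with H8 as its fourth hydrogen. In the same step C5-C2 drops to a single bond. The other product, the diene `[CH2:8]=[C:5](C)[CH:2]=[C:4](C)C`, has seven carbons, and its new double bonds are C8-C5 and C4-C2. C8 is now a methylene end, and C4 now bears two methyl groups and C2 alone.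

B3LYP-D3(BJ)/def2-SVP for energies, geometries and harmonic frequencies alike, an ideal gas at 298.15 K and 1 atm; in this class one molecule passes through the saddle point, and barriers count from the minimum at the reactant end of the path. To reach a free energy of activation the electronic barrier is corrected for zero-point energy, for thermal enthalpy and, through minus the temperature times its change, for entropy. -5.5 kcal/mol: that is the correction of this step, whose barrier is 74.8 kcal/mol in electronic energy and 69.3 kcal/mol in free energy. A lone molecule gives up neither its translation nor much of its rotation on the way up, so the entropy term stays small: -0.4 kcal/mol. 30 steps of the class are counted: their median correction is -4.2 kcal/mol, and four of five run from -5.5 kcal/mol to -2.7 kcal/mol; this step's correction lies at the lower end of that range. An estimate for a further step of the class: its electronic barrier with 4.2 kcal/mol taken off, give or take 1.5 kcal/mol; at least four counted steps in five bear that out. Checked on this step itself: 70.6 kcal/mol from the rule, 69.3 kcal/mol from the calculation, a distance of 1.3 kcal/mol, inside the margin. With the geometries unchanged, a better level, ωB97M-V/def2-TZVP, gives this step an electronic barrier of 83.6 kcal/mol.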